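To the forecaster, the first thing about `C[CH2:2][C@H:9](O)[C@@H:1](N)[CH:5]=O` was that the four reacting carbons would have to close into a ring. As drawn, the aldehyde carbon C5 is bonded to C1, which bears the amino group. C1 is bonded to C9, which bears the hydroxyl group, and C9 carries the ethyl group through C2. In the step `C[CH2:2][C@H:9](O)[C@@H:1](N)[CH:5]=O>>N/[CH:1]=[CH:9]/O.C[CH2:2][CH:5]=O`, C9-C2 breaks, C1-C5 breaks and C2-C5 forms. The ethyl group thereby passes from C9 to the aldehyde carbon, giving `CCC=O`, and the remaining fragment is `N/C=C/O`.

The forecaster reasoned that an exchange of sigma bonds within four centres should be thermally unfavourable. It reasoned that the amino and hydroxyl groups would stabilise the developing double bond and any partial positive character at C1 and C9. The forecaster thought that the aldehyde oxygen could take up some negative character as the ethyl group arrives. The migrating primary alkyl carbon was expected to have no means of delocalising, and the barrier was expected to stay very large. On geometry, the forecaster pictured both breaking bonds stretched past bonding distance but still short of full separation. It reasoned that C1 would hold on to C5 somewhat longer while the ethyl carbon moves across, so C1-C5 should be the shorter of the two. Bond breaking and bond making were expected to be balanced, which should place the transition state centrally between reactant and products.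

The optimised saddle point has the reacting atoms in a ring of four atoms and shows a single imaginary frequency of 778i cm-1. The bond between the carbinol carbon and the ethyl group starts with C9-C2 at 1.53 Å at the reactant end of the path, and the calculation finds C9-C2 at 2.32 Å at the transition state. For this distance, the forecast of 2.20 Å for C9-C2 came out 0.12 Å too short, which counts as a hit. The bond to the aldehyde carbon begins with C1-C5 at 1.51 Å at the reactant end of the path, and the saddle point has C1-C5 at 1.63 Å at the transition state. The forecast of 2.10 Å for C1-C5 came out 0.47 Å too long. The new bond appears with C2-C5 at 1.94 Å.

Distances alone leave open how much bonding has changed hands. As to the electronic analysis, the charges are IAO charges and the bond orders are of Wiberg's kind, in the IAO basis, at B3LYP-D3(BJ)/def2-SVP. By that count, C9-C2 has made 75% of its change in bond order at the transition state, and C1-C5 has made 23% of its change in bond order. For the new bond, C2-C5 has made 54% of its change in bond order. Across the set, the three forming and breaking bonds have made 51% of their change in bond order on average. Regarding the position of the saddle point along the path, the blind forecast that the transition state would be central holds: the transition state is central.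

There remains the height of the climb. A convention is needed here: unless something else is named, an energy here is an electronic energy at ωB97M-V/def2-TZVP on geometries from B3LYP-D3(BJ)/def2-SVP in the gas phase, and a barrier is counted from the minimum at the reactant end of the path. The products lie at a 15.6 kcal/mol reaction energy in electronic energy between the minima at the two ends of the path at ωB97M-V/def2-TZVP//B3LYP-D3(BJ)/def2-SVP in the gas phase. For the step itself the computed profile yields a barrier in electronic energy above the minimum at the reactant end of the path at ωB97M-V/def2-TZVP//B3LYP-D3(BJ)/def2-SVP in the gas phase that comes to 81.0 kcal/mol. On this quantity, the blind forecast of 75.0 kcal/mol for the barrier in electronic energy above the minimum at the reactant end of the path at ωB97M-V/def2-TZVP//B3LYP-D3(BJ)/def2-SVP in the gas phase came out 6.0 kcal/mol too low.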